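Start with the groups on the reacting atoms: a fluorine on one partner, a trifluoroacetyl group on the other, both plain in the drawing `F/[CH:4]=[CH:2]/[CH:9]=[CH2:3].O=C(C(F)(F)F)[CH:1]=[CH2:8]>>O=C(C(F)(F)F)[C@H:1]1[C@H:4](F)[CH:2]=[CH:9][CH2:3][CH2:8]1`.

The step drawn here, read from left to right, is a Diels-Alder reaction.

The diene `[CH2:3]=[CH:9]/[CH:2]=[CH:4]/F` is an open chain of four carbons, running C4, C2, C9, C3, with one double bond between C4 and C2 and another between C9 and C3. C4 is one end of the diene and carries a fluorine and a hydrogen. C3 is the other end, a methylene end. C2 and C9 are the inner carbons, each with one hydrogen. The partner `[CH2:8]=[CH:1]C(=O)C(F)(F)F` is trifluoromethyl vinyl ketone, and C1 and C8 are its double-bonded pair. C1 carries the carbonyl carbon, which in turn carries the trifluoromethyl group. C8 is a methylene end. The carbonyl group, the trifluoromethyl group and the fluorine on C4 all stay as drawn.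

The ends pair up as C3 with C8 and C4 with C1. Two bonds form, C3-C8 and C4-C1. C2-C4 drops to a single bond, C3-C9 drops to a single bond, and C8-C1 drops to a single bond, while C9-C2 rises to a double bond. The reacting atoms at the saddle point form a ring of six atoms; the transition state is exo and the diene is s-cis.

The product `O=C([C@@H:1]1[CH2:8][CH2:3][CH:9]=[CH:2][C@H:4]1F)C(F)(F)F` has a new carbon ring of six atoms with its double bond between C2 and C9. C4 now bears the fluorine and sits next to C1, which bears the trifluoroacetyl group; both are drawn as defined stereocentres.

Barriers from the separated molecules, in electronic energy, in the gas phase, on geometries optimised at B3LYP-D3(BJ)/def2-SVP. At M06-2X/def2-TZVP this step's barrier is 12.6 kcal/mol, at ωB97M-V/def2-TZVP 14.2 kcal/mol: a move by +1.6 kcal/mol. For that change the class's median is +0.7 kcal/mol over 3,831 steps computed alike; eight of ten lie between -0.2 kcal/mol and +1.2 kcal/mol; this step lies over the upper end of that span. Add the class's median to a barrier at M06-2X/def2-TZVP: in eight of ten or more of these steps the sum lay within 0.9 kcal/mol of the barrier at ωB97M-V/def2-TZVP; on a next step of the class allow for as much. This step's own sum, 13.3 kcal/mol, misses its barrier at ωB97M-V/def2-TZVP by 0.9 kcal/mol: within the allowance.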